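`CC(=O)[C:4](=[O:2])[CH2:9][SiH:1](C)C>>CC(=O)[C:4]([O:2][SiH:1](C)C)=[CH2:9]`

`C[SiH:1](C)[CH2:9][CH:4]=[O:2]>>C[SiH:1](C)[O:2][CH:4]=[CH2:9]`

One class holds both reactions shown: taken from left to right as drawn, either one is a 1,3-shift of a silyl group from carbon to oxygen.

Both members share one set of bond changes between the same labelled atoms. On the left-hand side, the acetyl member holds a diketone and the hydrogen member an aldehyde; in each, the dimethylsilyl group is bonded through Si1 to the methylene carbon C9, and C9 is bonded to the carbonyl carbon C4, which bears O2. On the right-hand side of each stands an enol silyl ether. The right-hand side has the Si1-O2 bond, which the left-hand side lacks, and the Si1-C9 bond is gone. C9-C4 rises to a double bond, and C4-O2 drops to a single bond. The one group changed is the one on C4: an acetyl group in the acetyl member, a hydrogen atom in the hydrogen member. On both sides this group sits directly on C4, an atom whose bonds change.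

The same structures, optimised at B3LYP-D3(BJ)/def2-SVP, are used for both kinds of energy, and the harmonic frequencies come from that level; a reaction energy is, for both members, the difference between the reactant and the product, each at its lowest located minimum, left-hand side subtracted from right-hand side; which member has the lower, that is the more negative, reaction energy is said only for differences above 1.0 kcal/mol; the reaction energies compared come from the single level B3LYP-D3(BJ)/def2-SVP, for the gas phase; the conditions behind a free energy are an ideal gas at 1 atm for each molecule, and 298.15 K.

Taken in electronic energy, the reaction energy is -11.8 kcal/mol in the acetyl member's case and -9.5 kcal/mol in the hydrogen member's: a difference of 2.3 kcal/mol, and the acetyl member lies lower.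

The reaction energies in free energy are -10.3 kcal/mol (the acetyl member) and -8.8 kcal/mol (the hydrogen member); the two differ by 1.5 kcal/mol, with the acetyl member the lower.

Run the hydrogen member's reaction forwards and the acetyl member's backwards, on paper: the energy of that exchange is the hydrogen member's reaction energy less the acetyl member's.

From electronic energy to free energy, +1.5 kcal/mol is the shift of the acetyl member's reaction energy and +0.7 kcal/mol that of the hydrogen member's; that takes the difference from +2.3 kcal/mol to +1.5 kcal/mol: a change of 0.8 kcal/mol.

From 185 reactions of this class 196 pairs were formed and counted: this change of the kind of energy shifts a reaction energy by 0.5 kcal/mol and the difference within a pair by 0.6 kcal/mol, median sizes; in eight pairs out of ten the difference changes by at most 1.2 kcal/mol; a lower member can be named in electronic energy in 145 pairs: in free energy the same member is lower in 136, the other in none, and the call is too close in 9; this pair is part of that count.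

For one more pair from the class, the difference in free energy can be put equal to the one in electronic energy, a rule that is off by 1.2 kcal/mol or less eight times out of ten; the ranking is kept in 136 of 145 ranked pairs; for a single reaction energy the median shift, 0.5 kcal/mol, is not above the 0.6 kcal/mol by which a difference changes; the counts compare one setting with the other and give no verdict on the harmonic treatment.

The rule, applied to this pair, misses by 0.8 kcal/mol, within the 1.2 kcal/mol allowed; the acetyl member stays the lower member, in electronic energy and in free energy.

How often such an estimate holds was counted on some computed cases of the class; for further cases it may hold less often.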